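`COC(=O)C[N+:6](=[CH2:1])[O-:4].N#C[C:8]#[C:3]C#N`

Which bonds have to be made, and which have to give up order, among C1, C8, C3, O4 and N6 in `COC(=O)C[N+:6](=[CH2:1])[O-:4].N#C[C:8]#[C:3]C#N>>COC(=O)C[N:6]1[CH2:1][C:8](C#N)=[C:3](C#N)[O:4]1`? The step drawn here, read from left to right, is a 1,3-dipolar cycloaddition of a nitrone to an alkyne.

Look at the left side. You have two molecules. The nitrone carries its formal charges on neighbouring atoms: N6 bears the positive charge and O4 the negative one. N6 has a double bond to C1, a methylene end with two hydrogens. Its third substituent is a methylene group joined to the carbonyl carbon of a methyl ester, and that ester group stands outside the reacting atoms. The partner is dicyanoacetylene: C8 and C3 are joined by a triple bond, and each of them bears one cyano group.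

Now, what has to happen? C1 forms a new bond to C8, and O4 forms a new bond to C3. C1-N6 drops to a single bond. C8-C3 drops to a double bond. And N6-O4? It is drawn as a single line on both sides. Nothing breaks as drawn: atoms that start out bonded stay bonded. At the saddle point, the reacting atoms form a ring of five atoms.

What is new in the product? You get a five-membered ring of O4, N6, C1, C8 and C3, and the formal charges are gone. C3 now bears O4 and its cyano group, and C8 bears C1 and its cyano group. N6 keeps its side chain with the ester group.

On geometries from B3LYP-D3(BJ)/def2-SVP throughout: electronic energies in the gas phase, with barriers from the complex of the two partners. The two molecules first bind to a complex that lies 8.9 kcal/mol below them at B3LYP-D3(BJ)/def2-SVP; the saddle point lies above that complex and 0.4 kcal/mol below the separated molecules: hence the barriers here count from the complex. The depth of the complex is no sharp number here: in a double-zeta basis close partners borrow each other's basis functions, and that lowers both the complex and the transition state by a few kcal/mol against the separated molecules. 8.5 kcal/mol at B3LYP-D3(BJ)/def2-SVP, 10.1 kcal/mol at B3LYP-D3(BJ)/def2-TZVP: this step's barrier moves by +1.6 kcal/mol between the two. The 230 steps of its class computed alike show +2.1 kcal/mol in the median for that change, eight of ten between +1.3 kcal/mol and +2.6 kcal/mol: this step lies inside that span. For a next step of this class computed alike: add the class's median to the barrier at B3LYP-D3(BJ)/def2-SVP and allow for 0.8 kcal/mol: in eight of ten or more of these steps the sum lay that near the barrier at B3LYP-D3(BJ)/def2-TZVP. This step's own sum, 10.6 kcal/mol, misses its barrier at B3LYP-D3(BJ)/def2-TZVP by 0.5 kcal/mol: within the allowance; with nothing added the two barriers lie 1.6 kcal/mol apart; this step is itself among the 230 steps counted.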